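Take the labels in `C[N+:3](C)([CH2-:7])[CH2:9][C@@H:6](C)C1CC1>>C[N:3](C)[CH3:7].C[C:6](C1CC1)=[CH2:9]`: H6-C7 has to form, while H6-C6 and C9-N3 have to break.

As drawn, from left to right, this step is an alpha',beta elimination of a free ammonium ylide over five centres, the ylide carbon taking the beta hydrogen, giving an alkene and a tertiary amine.

The reactant `[CH2-:7][N+:3](C)(C)[CH2:9][C@@H:6](C)C1CC1` is a single molecule that holds both formal charges. N3 carries the positive charge and four carbon substituents: two methyl groups, the methylene C7 and the methylene C9. C7 carries the negative charge and two hydrogens of its own besides its link to N3. C9 joins N3 to C6. C6 is a stereocentre, and it bears H6, a methyl group and a cyclopropyl group, whose three-membered ring is attached through one of its carbons. The five atoms H6, C6, C9, N3 and C7 make up a chain, with H6 at one end and C7 at the other.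

The step gives two neutral molecules. `C[N:3](C)[CH3:7]` is trimethylamine, in which C7 is a methyl carbon holding the former H6. `[CH2:9]=[C:6](C)C1CC1` is the alkene: C6-C9 rises to a double bond, C9 is a terminal methylene, and C6 bears no hydrogen.

In this class one molecule passes through the saddle point; its barriers here are measured from the reactant at its lowest located minimum, at B3LYP-D3(BJ)/def2-SVP, gas phase, on that level's own geometries and harmonic frequencies. At absolute zero the vibrations still hold energy, the zero-point energy; its change up to the saddle point corrects the electronic barrier. This step shows 6.8 kcal/mol as electronic barrier and 5.1 kcal/mol with zero-point energy, hence a correction of -1.7 kcal/mol. -3.2 kcal/mol is the median correction over 35 of the class's steps, and -4.0 kcal/mol to -1.6 kcal/mol holds four in five of them; the step told here lies inside that range. An estimate for a further step of the class: its electronic barrier with 3.2 kcal/mol taken off, give or take 1.6 kcal/mol; at least four counted steps in five bear that out. For this step the median correction gives 3.6 kcal/mol, the computed barrier 5.1 kcal/mol: a gap of 1.5 kcal/mol, inside the margin.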